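Let us start with what is on the board. In `O=[C:1]=[CH:3]Cl` a chlorine and a hydrogen sit on C3, and C3 is double-bonded to C1, which carries the ketene oxygen. In `[O:6]=[CH:8]c1ccc(F)cc1` the aldehyde carbon C8 bears a hydrogen and a fluorinated benzene ring, and O6 is its carbonyl oxygen. The new bonds are C3-C8 and C1-O6, and both form in this step. The product `O=C1O[C@H](c2ccc(F)cc2)[C@@H]1Cl` holds a four-membered ring.

The forecaster reasoned that the partners would have to twist into a crossed approach. The forecaster expected the chlorine on C3 to ease the climb by making C1 a better target for O6. The fluorinated ring should weaken O6 as a nucleophile and help C8 accept C3, and the forecaster judged that these effects would cancel. For the overall energy, the forecaster reasoned that two pi bonds would be traded for two sigma bonds. It expected the four-membered ring to give back part of that gain.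

Time to put energies on the board. What follows is electronic energy at ωB97M-V/def2-TZVP on geometries from B3LYP-D3(BJ)/def2-SVP in the gas phase wherever nothing else is named, with each barrier counted from the separated molecules. For the climb to the saddle point, the calculation finds a barrier in electronic energy above the separated molecules at ωB97M-V/def2-TZVP//B3LYP-D3(BJ)/def2-SVP in the gas phase that comes to 18.5 kcal/mol. The blind forecast of 24.0 kcal/mol for the barrier in electronic energy above the separated molecules at ωB97M-V/def2-TZVP//B3LYP-D3(BJ)/def2-SVP in the gas phase lies 5.5 kcal/mol over the calculated value. For the reaction as a whole, the computed figure is a reaction energy in electronic energy between the separate, relaxed molecules of the two sides at ωB97M-V/def2-TZVP//B3LYP-D3(BJ)/def2-SVP in the gas phase that comes to -33.6 kcal/mol. The blind forecast of -21.0 kcal/mol for the reaction energy in electronic energy between the separate, relaxed molecules of the two sides at ωB97M-V/def2-TZVP//B3LYP-D3(BJ)/def2-SVP in the gas phase lies 12.6 kcal/mol over the calculated value.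

Now we stay on the same saddle point and change the kind of energy. With zero-point energy included, we write a barrier in electronic energy with zero-point energy above the separated molecules at ωB97M-V/def2-TZVP//B3LYP-D3(BJ)/def2-SVP in the gas phase that comes to 19.8 kcal/mol. Enthalpy comes next, as a barrier in enthalpy above the separated molecules at ωB97M-V/def2-TZVP//B3LYP-D3(BJ)/def2-SVP in the gas phase that comes to 19.2 kcal/mol. Then we reach a barrier in free energy (harmonic, 1 atm) above the separated molecules at ωB97M-V/def2-TZVP//B3LYP-D3(BJ)/def2-SVP in the gas phase that comes to 32.4 kcal/mol.

The treatment of low modes after Grimme gives each vibration an entropy between that of a harmonic oscillator and that of a free rotor, closer to the rotor the softer the vibration, while zero-point energy and enthalpy stay harmonic. With that treatment we have a barrier in free energy (low modes after Grimme, 1 atm) above the separated molecules at ωB97M-V/def2-TZVP//B3LYP-D3(BJ)/def2-SVP in the gas phase that comes to 33.3 kcal/mol. Changing the standard state, we write a barrier in free energy (harmonic, 1 M) above the separated molecules at ωB97M-V/def2-TZVP//B3LYP-D3(BJ)/def2-SVP in the gas phase that comes to 30.5 kcal/mol. The low-mode version of that entry is a barrier in free energy (low modes after Grimme, 1 M) above the separated molecules at ωB97M-V/def2-TZVP//B3LYP-D3(BJ)/def2-SVP in the gas phase that comes to 31.4 kcal/mol.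

Now we keep the geometries and change the method. Side by side, the barrier in electronic energy above the separated molecules in the gas phase, always with the saddle point and the minima on both sides as optimised at B3LYP-D3(BJ)/def2-SVP, comes to 12.3 kcal/mol at B3LYP-D3(BJ)/def2-SVP, 18.2 kcal/mol at M06-2X/6-311+G(d,p), 15.5 kcal/mol at M06-2X/6-31G(d), 12.2 kcal/mol at PBE0-D3(BJ)/def2-TZVP and 18.5 kcal/mol at ωB97M-V/def2-TZVP. Set against B3LYP-D3(BJ)/def2-SVP, M06-2X/6-311+G(d,p)//B3LYP-D3(BJ)/def2-SVP raises the barrier, counted from the separated molecules, by 5.9 kcal/mol, both in electronic energy in the gas phase. Set against B3LYP-D3(BJ)/def2-SVP, M06-2X/6-31G(d)//B3LYP-D3(BJ)/def2-SVP raises the barrier, counted from the separated molecules, by 3.2 kcal/mol, both in electronic energy in the gas phase. Set against B3LYP-D3(BJ)/def2-SVP, PBE0-D3(BJ)/def2-TZVP//B3LYP-D3(BJ)/def2-SVP moves the barrier, counted from the separated molecules, by 0.1 kcal/mol, which counts as about the same, both in electronic energy in the gas phase.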